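In the reactant `CS[C:2](=[S:5])[O:4][CH2:7][C@@H:3](C)C=O`, C2 carries a methylthio group, the doubly bonded sulfur S5 and the oxygen O4. O4 is bonded to the methylene carbon C7. Next to C7 stands C3, which bears a methyl group, an aldehyde group and the hydrogen H3. With labels on the reacting atoms, the reaction is `CS[C:2](=[S:5])[O:4][CH2:7][C@@H:3](C)C=O>>CS[C:2]([SH:5])=[O:4].C[C:3](C=O)=[CH2:7]`. As drawn, from left to right, this step is a Chugaev elimination. H3 passes from C3 to S5: H3-S5 forms, H3-C3 breaks and C7-O4 breaks. The product that keeps C2 is `CS[C:2](=[O:4])[SH:5]`. O4-C2 rises to a double bond and C2-S5 drops to a single bond. The product that keeps C3 and C7 is `[CH2:7]=[C:3](C)C=O`. C3-C7 rises to a double bond, and the methyl and aldehyde groups stay on C3. H3, S5, C2, O4, C7 and C3 are the six atoms of the ring that the reacting atoms form at the transition state. That transition state is s-cis: the non-reacting carbonyl group on C3 has its oxygen on the same side of its bond to C3 as the forming double bond C3-C7.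

The level is B3LYP-D3(BJ)/def2-SVP in the gas phase and the energies are given in electronic energy, unless something else is named; a barrier is counted from the minimum at the reactant end of the path. Throughout, by bond order is meant the Wiberg bond order in the IAO basis. The path has a single stage. The bonds to look at on the path are H3-S5, H3-C3 and C7-O4. For these three, at 26% of the stretch of the path in which the bonds change the electronic energy at B3LYP-D3(BJ)/def2-SVP in the gas phase is 15.6 kcal/mol above the minimum at the reactant end of the path, with H3-S5 at 2.08 Å (bond order 0.09), H3-C3 at 1.11 Å (0.80), C7-O4 at 1.47 Å (0.88).

Where does the transition state lie? The transition state comes at 69% of the stretch of the path in which the bonds change. The three forming and breaking bonds have made 50% of their change in bond order at the transition state, on average: by that measure (under 40% early, over 60% late) it is central; where it lies on the way, in per cent of the stretch, is another measure. How high is the barrier? The climb to it comes out as a 34.9 kcal/mol barrier in electronic energy above the minimum at the reactant end of the path at B3LYP-D3(BJ)/def2-SVP in the gas phase. Beside it stands a 41.0 kcal/mol barrier in electronic energy above the minimum at the reactant end of the path at ωB97M-V/def2-TZVP//B3LYP-D3(BJ)/def2-SVP in the gas phase.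

Do the bonds change together or one after the other? Along the path H3-C3 and H3-S5 change together. H3-S5 is half changed at 70% of the stretch of the path in which the bonds change, H3-C3 is half changed at 69% of that stretch, and C7-O4 is half changed at 68% of that stretch.

What do the three bonds look like at the transition state? At 69% of the stretch of the path in which the bonds change the electronic energy at B3LYP-D3(BJ)/def2-SVP in the gas phase is 34.9 kcal/mol above the minimum at the reactant end of the path, with H3-S5 at 1.68 Å (bond order 0.44), H3-C3 at 1.33 Å (0.45), C7-O4 at 1.93 Å (0.42). The point at 69% of that stretch is not the path's end: its energy stands 32.4 kcal/mol above the minimum at the product end of the path. The calculation gives a reaction energy of 2.5 kcal/mol in electronic energy between the minima at the two ends of the path at B3LYP-D3(BJ)/def2-SVP in the gas phase.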